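The isopropyl member: `CC(C)[C:8]([O:5][CH2:7][CH:9]=[CH2:2])=[S:6]>>CC(C)[C:8](=[O:5])[S:6][CH2:2][CH:9]=[CH2:7]`. The 2-furyl member: `c1coc([C:8]([O:5][CH2:7][CH:9]=[CH2:2])=[S:6])c1>>c1coc([C:8](=[O:5])[S:6][CH2:2][CH:9]=[CH2:7])c1`. As drawn, from left to right, either reaction is a [3,3] rearrangement of an O-allylic thiono compound to the S-allylic thiolo compound, drawn as one step.

One group separates the two structures: the substituent on C8 is an isopropyl group in the isopropyl member and a 2-furyl group in the 2-furyl member. In the isopropyl member, C8 is bonded to the central carbon of the isopropyl group, a carbon that also bears two methyl groups and a hydrogen. In the 2-furyl member, C8 is bonded to a carbon of a furan ring of five atoms, and that carbon is the neighbour of the ring oxygen. Each reactant has C8 doubly bonded to S6 and singly bonded to O5, and O5 carries an allyl chain: the methylene carbon C7, then C9, then the terminal carbon C2, with a double bond from C9 to C2. In both members, S6-C2 forms and O5-C7 breaks. C8-O5 rises to a double bond and S6-C8 drops to a single bond. C7-C9 rises to a double bond and C9-C2 drops to a single bond. No bond to C8 forms or breaks as drawn; the varied group stands directly on this atom, which lies in the ring of reacting atoms between O5 and S6. The products carry the allyl chain on S6 through C2, with C7 as its terminal carbon.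

All barriers here are electronic energies from one level, B3LYP-D3(BJ)/def2-SVP; for either member a barrier is the height above the reactant at its lowest located minimum; gaps of 1.0 kcal/mol or less are left uncalled; no structure is optimised anew in the solvent model: the geometries are the gas-phase ones. Each member's transition state is a chair; the boat paths are not compared here. The isopropyl member's barrier stands at 30.1 kcal/mol and the 2-furyl member's at 29.1 kcal/mol in the gas phase: 1.0 kcal/mol apart, and so too close to call. In a conductor-like polarizable continuum model of acetonitrile, the isopropyl member has a barrier of 28.0 kcal/mol and the 2-furyl member one of 26.6 kcal/mol: the 2-furyl member has the lower barrier, by 1.4 kcal/mol. The change from the gas phase to the conductor-like model of acetonitrile moves the isopropyl member's barrier by -2.1 kcal/mol and the 2-furyl member's by -2.5 kcal/mol; with its sign, as the 2-furyl member's barrier less the isopropyl member's, the gap reads -1.0 kcal/mol and then -1.4 kcal/mol: a move of 0.4 kcal/mol. Taking the counted pairs of the class together, 143 pairs of 121 reactions, the median size of a barrier's move is 1.6 kcal/mol, that of a gap's move 0.5 kcal/mol; 1.3 kcal/mol or less is the move of eight gaps in ten; the order that is called in the gas phase, in 79 pairs, stands in the conductor-like model of acetonitrile in 53, is turned round in none and is too close to call in 26; this pair is among those counted. If a further pair of this class is in question, the gap in the gas phase stands for the gap in the conductor-like model of acetonitrile, give or take 1.3 kcal/mol in eight cases of ten; against a gap's 0.5 kcal/mol, a barrier's own median move is 1.6 kcal/mol: twice as much or more; the 1.3 kcal/mol comes from the spread of the gaps' moves and says nothing of the error of the continuum model. Worked on this pair: a move of 0.4 kcal/mol, within the allowance of 1.3 kcal/mol; too close to call in the gas phase, the pair's order is called in the conductor-like model of acetonitrile: the 2-furyl member has the lower barrier.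

How often such an estimate holds was counted on some computed cases of the class; for further cases it may hold less often.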